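`C1CC1[N+:3](=[CH2:5])[O-:1].O=C(C(F)(F)F)[CH:4]=[CH2:7]>>O=C(C(F)(F)F)[C@H:4]1[CH2:5][N:3](C2CC2)[O:1][CH2:7]1`

`C=CC[N+:3](=[CH2:5])[O-:1].O=C(C(F)(F)F)[CH:4]=[CH2:7]>>C=CC[N:3]1[CH2:5][C@@H:4](C(=O)C(F)(F)F)[CH2:7][O:1]1`

The two reactions shown share their class: either one, taken from left to right as drawn, is a 1,3-dipolar cycloaddition of a nitrone to an alkene.

The single change between the two structures is the group on N3: a cyclopropyl group in the cyclopropyl member, an allyl group in the allyl member. On the left-hand side of each reaction stand two separate molecules. One is the nitrone, in which N3 bears a formal positive charge and a double bond to the methylene carbon C5, and O1, bonded to N3, bears a formal negative charge. The other is the alkene with its double bond C4-C7, where C4 carries the trifluoroacetyl group and C7 is the methylene end. On the right-hand side stands one neutral molecule with a ring of five atoms: O1, N3, C5, C4 and C7. In both members this molecule has two new bonds, C5-C4 and O1-C7, which the left-hand side lacks. C5-N3 drops to a single bond, C4-C7 drops to a single bond, and the formal charges on N3 and O1 are gone. The varied group sits on N3 on both sides, directly on an atom whose bond to C5 changes. The cyclopropyl group joins N3 through a ring carbon; the allyl group joins it through a methylene carbon, and its own double bond lies one atom further off.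

Reaction energies are ranked with their signs, the more negative being the lower, and not ranked at 1.0 kcal/mol or less apart; the level B3LYP-D3(BJ)/def2-SVP and electronic energy are common to the four reaction energies; right-hand side less left-hand side, taken between the separate, relaxed molecules of the two sides: that is either member's reaction energy; in the solvent model no structure is relaxed again: reactants and products stand as optimised in the gas phase.

The reaction energies in the gas phase are -27.9 kcal/mol (the cyclopropyl member) and -30.3 kcal/mol (the allyl member): the allyl member is lower in reaction energy by 2.4 kcal/mol.

In a conductor-like polarizable continuum model of toluene the cyclopropyl member shows a reaction energy of -26.6 kcal/mol, the allyl member one of -28.6 kcal/mol; the difference comes to 2.0 kcal/mol, and the lower value belongs to the allyl member.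

The allyl member's reaction energy less the cyclopropyl member's equals the energy of an exchange on paper, in which the allyl member's reaction runs forwards and the cyclopropyl member's backwards.

From the gas phase to the conductor-like model of toluene, +1.3 kcal/mol is the shift of the cyclopropyl member's reaction energy and +1.7 kcal/mol that of the allyl member's; with its sign, the difference is -2.4 kcal/mol before and -2.0 kcal/mol after the change, 0.4 kcal/mol apart.

From 353 reactions of this class 286 pairs were formed and counted: this change of medium shifts a reaction energy by 2.1 kcal/mol and the difference within a pair by 0.4 kcal/mol, median sizes; in eight pairs out of ten the difference changes by at most 0.7 kcal/mol; a lower member can be named in the gas phase in 195 pairs: in the conductor-like model of toluene the same member is lower in 176, the other in none, and the call is too close in 19; that count includes this pair.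

If a further pair from the class is to be judged, the difference in the gas phase is kept as the estimate in the conductor-like model of toluene, with 0.7 kcal/mol either way covering eight cases out of ten; the lower member stays the lower in 176 of 195 pairs that can be ranked; for a single reaction energy the median shift is 2.1 kcal/mol, two times the difference's 0.4 kcal/mol or more; what is measured is the change of medium, not the error of the continuum model.

The rule, applied to this pair, misses by 0.4 kcal/mol, within the 0.7 kcal/mol allowed; the allyl member stays the lower member, in the gas phase and in the conductor-like model of toluene.

How often such an estimate holds was counted on some computed cases of the class; for further cases it may hold less often.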